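What can be read off the drawing before any energy is known? The reactant `CO[C:5](=[CH2:9])[O:3][CH2:6][C:1](N(C)C)=[CH2:2]` has a methoxy group on C5, beside the methylene end C9, and a dimethylamino group on C1, the middle carbon of the allyl part, between C6 and the methylene end C2. O3 links C5 to C6. On the way to `CO[C:5]([CH2:9][CH2:2][C:1](N(C)C)=[CH2:6])=[O:3]` the bond C9-C2 forms and O3-C6 breaks. C5-O3 rises to a double bond, which makes C5 the carbon of a methyl ester. C6-C1 rises to a double bond as well, while C9-C5 drops to a single bond and C1-C2 drops to a single bond. At the transition state the reacting atoms form a ring of six atoms, in the boat shape.

How high would one place this saddle point from the structures alone? The forecaster reasoned that the methoxy oxygen should steady C5 while the bond to C6 loosens. It thought that the amino group would help the oxygen to leave (probably a mistake, since a donor on the middle carbon feeds C2 and not C6) and would bring the barrier down somewhat. The boat shape was expected to cost something against a chair. The forecaster argued that an ester carbonyl, a new carbon-carbon bond and a retained enamine should release a great deal of energy.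

One term has to be clear before any number is quoted. What does the treatment of low modes after Grimme do? It places each vibration's entropy between that of a harmonic oscillator and that of a free rotor, nearer the rotor the softer the vibration, while zero-point energy and enthalpy stay harmonic.

What must be fixed before a height means anything? The answer is a convention. It runs as follows: unless something else is named, an energy here is an electronic energy at ωB97M-V/def2-TZVP on geometries from B3LYP-D3(BJ)/def2-SVP in the gas phase, and a barrier is counted from the reactant at its lowest located minimum. On those terms the calculation finds a 31.0 kcal/mol barrier in electronic energy above the reactant at its lowest located minimum at ωB97M-V/def2-TZVP//B3LYP-D3(BJ)/def2-SVP in the gas phase. On the height, the blind forecast of 27.0 kcal/mol for the barrier in electronic energy above the reactant at its lowest located minimum at ωB97M-V/def2-TZVP//B3LYP-D3(BJ)/def2-SVP in the gas phase lies 4.0 kcal/mol under the calculated value. The blind forecast of -24.0 kcal/mol for the reaction energy in electronic energy between the separate, relaxed molecules of the two sides at ωB97M-V/def2-TZVP//B3LYP-D3(BJ)/def2-SVP in the gas phase lies 12.4 kcal/mol over the calculated value.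

Which other numbers may be quoted for the same saddle point? Start with the kind of energy: going from electronic energy to electronic energy with zero-point energy at B3LYP-D3(BJ)/def2-SVP in the gas phase lowers the barrier, counted from the reactant at its lowest located minimum, by 1.7 kcal/mol. One kind further, going from electronic energy to enthalpy at B3LYP-D3(BJ)/def2-SVP in the gas phase lowers the barrier, counted from the reactant at its lowest located minimum, by 2.0 kcal/mol. A further kind on, going from electronic energy to free energy (harmonic, 1 atm) at B3LYP-D3(BJ)/def2-SVP in the gas phase moves the barrier, counted from the reactant at its lowest located minimum, by 0.5 kcal/mol, which counts as about the same. With the soft vibrations treated after Grimme the climb comes out as a 29.8 kcal/mol barrier in free energy (low modes after Grimme, 1 atm) above the reactant at its lowest located minimum at ωB97M-V/def2-TZVP//B3LYP-D3(BJ)/def2-SVP in the gas phase. And at the other standard state? There the computed value is a 29.8 kcal/mol barrier in free energy (low modes after Grimme, 1 M) above the reactant at its lowest located minimum at ωB97M-V/def2-TZVP//B3LYP-D3(BJ)/def2-SVP in the gas phase.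

From where is the count taken? Followed back from the saddle point, the path ends in a minimum of its own, and from there one has a 29.9 kcal/mol barrier in electronic energy above the minimum at the reactant end of the path at ωB97M-V/def2-TZVP//B3LYP-D3(BJ)/def2-SVP in the gas phase.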